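Two bonds have to be made in `C1CC1[C:4]([CH:7]=[CH2:8])=[CH2:1].FC(F)[CH:3]=[O:2]>>FC(F)[C@H:3]1[CH2:8][CH:7]=[C:4](C2CC2)[CH2:1][O:2]1`, C8-C3 and C1-O2. The carbonyl bond C3-O2 drops to a single bond. C8-C7 and C4-C1 each drop to a single bond, and C7-C4 rises to a double bond. As drawn, from left to right, this step is a hetero-Diels-Alder reaction of a diene with a heterodienophile. The atoms C3, C8, C7, C4, C1 and O2 make up the six-membered ring of the product, with the cyclopropyl group on C4 and the difluoromethyl group on C3. At the saddle point the reacting atoms form a ring of six atoms, and the shape is endo. That saddle point and the minima on both sides were optimised at B3LYP-D3(BJ)/def2-SVP in the gas phase, and every other level in this account is a single point on those geometries. How high does the saddle point lie above the separated molecules at the level of its own geometry? What does each of the other levels give for the same structures? And how far does each of those numbers stand from the starting one?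

Energies are given in electronic energy at B3LYP-D3(BJ)/def2-SVP in the gas phase and a barrier is counted from the separated molecules, unless something else is named. The step has a barrier that comes to 13.2 kcal/mol above the separated molecules, in electronic energy at B3LYP-D3(BJ)/def2-SVP in the gas phase. A first single point uses the same basis set as the geometry's own level and yields a barrier that comes to 11.3 kcal/mol above the separated molecules, in electronic energy at PBE0-D3(BJ)/def2-SVP//B3LYP-D3(BJ)/def2-SVP in the gas phase. Two levels then share a different basis set. The first of this pair gives a barrier that comes to 17.9 kcal/mol above the separated molecules, in electronic energy at M06-2X/6-311+G(d,p)//B3LYP-D3(BJ)/def2-SVP in the gas phase. Its partner gives a barrier that comes to 19.1 kcal/mol above the separated molecules, in electronic energy at ωB97X-D/6-311+G(d,p)//B3LYP-D3(BJ)/def2-SVP in the gas phase. The remaining level, with a basis set of its own, returns a barrier that comes to 19.7 kcal/mol above the separated molecules, in electronic energy at ωB97M-V/def2-TZVP//B3LYP-D3(BJ)/def2-SVP in the gas phase.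

Now the energy between the two sides of the step, in the same order of levels. The reference value is a reaction energy that comes to -35.4 kcal/mol between the separate, relaxed molecules of the two sides, in electronic energy at B3LYP-D3(BJ)/def2-SVP in the gas phase. The single point on the basis set of the geometry's own level reports a reaction energy that comes to -44.5 kcal/mol between the separate, relaxed molecules of the two sides, in electronic energy at PBE0-D3(BJ)/def2-SVP//B3LYP-D3(BJ)/def2-SVP in the gas phase. The pair then has a reaction energy that comes to -36.9 kcal/mol between the separate, relaxed molecules of the two sides, in electronic energy at M06-2X/6-311+G(d,p)//B3LYP-D3(BJ)/def2-SVP in the gas phase. Beside it stands a reaction energy that comes to -34.7 kcal/mol between the separate, relaxed molecules of the two sides, in electronic energy at ωB97X-D/6-311+G(d,p)//B3LYP-D3(BJ)/def2-SVP in the gas phase. The remaining level returns a reaction energy that comes to -35.0 kcal/mol between the separate, relaxed molecules of the two sides, in electronic energy at ωB97M-V/def2-TZVP//B3LYP-D3(BJ)/def2-SVP in the gas phase.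

With all the barriers in place, the distance of each from the starting number can be stated, level by level and in the same order. For the single point on the shared basis set, with B3LYP-D3(BJ)/def2-SVP as the reference, PBE0-D3(BJ)/def2-SVP//B3LYP-D3(BJ)/def2-SVP gives a barrier, counted from the separated molecules, that is 1.9 kcal/mol lower, in electronic energy in the gas phase. For the first of the pair, with B3LYP-D3(BJ)/def2-SVP as the reference, M06-2X/6-311+G(d,p)//B3LYP-D3(BJ)/def2-SVP gives a barrier, counted from the separated molecules, that is 4.7 kcal/mol higher, in electronic energy in the gas phase. For its partner, with B3LYP-D3(BJ)/def2-SVP as the reference, ωB97X-D/6-311+G(d,p)//B3LYP-D3(BJ)/def2-SVP gives a barrier, counted from the separated molecules, that is 5.9 kcal/mol higher, in electronic energy in the gas phase. For the remaining level, with B3LYP-D3(BJ)/def2-SVP as the reference, ωB97M-V/def2-TZVP//B3LYP-D3(BJ)/def2-SVP gives a barrier, counted from the separated molecules, that is 6.5 kcal/mol higher, in electronic energy in the gas phase.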